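A: Start with what is drawn. The cyclopropyl member is `CC[C@@:5]1(C2CC2)[CH2:6][C:3](=O)[O:1]1`, and its ring has four atoms.

B: Which atoms, and what do they carry?

A: The ring runs O1, C3, C6, C5 and back to O1. C3 bears the carbonyl oxygen, C6 is a methylene, and C5 carries an ethyl group and the cyclopropyl group.

B: And the other member?

A: It is `CC[C@@:5]1(c2ccc(Cl)cc2)[CH2:6][C:3](=O)[O:1]1`, with a 4-chlorophenyl group on C5 in place of the cyclopropyl group. The ethyl group and the ring stay as drawn.

B: What has to happen to those atoms?

A: The step is `CC[C@@:5]1(C2CC2)[CH2:6][C:3](=O)[O:1]1>>CC[C:5](C1CC1)=[CH2:6].O=[C:3]=[O:1]`. C6-C3 breaks and C5-O1 breaks. C6-C5 rises to a double bond, and O1-C3 rises to a double bond in carbon dioxide. The varied group stands on C5, an atom of the breaking bond C5-O1.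

B: What would a forecast from the structures alone have said?

A: The forecaster reasoned that the barrier would answer mainly to how well the group on C5 could stabilize cationic character at that carbon. It expected the aryl ring to help through its pi system. The forecaster thought the para chlorine would blunt that help somewhat. It expected the cyclopropyl group to be a strong donor through its bent carbon-carbon bonds. The forecaster concluded that the cyclopropyl member would have the lower barrier. It guessed the width of the gap between the two barriers. For the energies, barriers are counted from the reactant at its lowest located minimum; unless something else is named they are given in electronic energy, in the gas phase, at ωB97M-V/def2-TZVP//B3LYP-D3(BJ)/def2-SVP. The blind forecast that the cyclopropyl member would have the lower barrier holds: the barrier in electronic energy above the reactant at its lowest located minimum at ωB97M-V/def2-TZVP//B3LYP-D3(BJ)/def2-SVP in the gas phase for the cyclopropyl member, 35.6 kcal/mol, is lower than that for the 4-chlorophenyl member, 38.5 kcal/mol. As to the size of the gap, the blind forecast of 2.0 kcal/mol for the gap by which the cyclopropyl member would lie below the other, both barriers taken in electronic energy above the reactant at its lowest located minimum at ωB97M-V/def2-TZVP//B3LYP-D3(BJ)/def2-SVP in the gas phase, came out 0.9 kcal/mol too small, which counts as a hit.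

B: What does the change do to the barrier, from one member to the other?

A: In the calculation, the barrier in electronic energy above the reactant at its lowest located minimum at ωB97M-V/def2-TZVP//B3LYP-D3(BJ)/def2-SVP in the gas phase of the 4-chlorophenyl member lies 2.9 kcal/mol above that of the cyclopropyl member.

B: Now each transition state. The group stands on C5. The bond to ask about is C5-O1, set against C6-C3. How do they stand in each member?

A: The bond orders are of Wiberg's kind, in the IAO basis, at B3LYP-D3(BJ)/def2-SVP. At the transition state of the cyclopropyl member, C5-O1 is further along than C6-C3. At the transition state of the 4-chlorophenyl member, C6-C3 is less advanced than C5-O1.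

B: How far has each bond come, member beside member, and how evenly?

A: The two members are about the same in the mean share of their change in bond order that the two breaking bonds have made, the share of its change in bond order that C6-C3 has made, the share of its change in bond order that C5-O1 has made and the synchronicity, all at the transition state.

B: Where along the path does each saddle point sit?

A: The transition state is central in both members.

B: Where does the step end?

A: The reaction energy in electronic energy between the separate, relaxed molecules of the two sides at ωB97M-V/def2-TZVP//B3LYP-D3(BJ)/def2-SVP in the gas phase for the cyclopropyl member, -3.9 kcal/mol, is higher than that for the 4-chlorophenyl member, -6.2 kcal/mol.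

B: Is there a second pair of barrier values to set beside these?

A: The barrier in electronic energy above the reactant at its lowest located minimum at B3LYP-D3(BJ)/def2-SVP in the gas phase for the cyclopropyl member, 31.4 kcal/mol, and that for the 4-chlorophenyl member, 31.6 kcal/mol, are about the same.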